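`C[C:1](C)=[NH:3].[H]/[N:8]=[C:7](/C)N`

Two methyl groups sit on C1 and one hydrogen on N3 in the imine `C[C:1](C)=[NH:3]`, while a methyl group and an amino group sit on C7 and one hydrogen on N8 in the amidine `[H]/[N:8]=[C:7](/C)N`; the step joins the two molecules into `C[C:1]1(C)[NH:3][C:7](C)(N)[NH:8]1`. What is called its class here: steps of two public data sets, computed anew, whose bonds form, break and change in order between the same elements and in the same pattern as this one's. In the imine, C1 and N3 are linked by a double bond, and C1 carries no hydrogen. In the amidine, C7 and N8 are linked by a double bond, and C7 also carries no hydrogen. C7 is bonded to two nitrogen atoms, N8 and the nitrogen of the amino group, which bears two hydrogens. Both molecules are neutral, and no formal charge is drawn on any atom. Each of the two double bonds has a carbon end and a nitrogen end, and the molecules join crosswise: the nitrogen of one bonds to the carbon of the other. C7-N3 forms as a new bond, and N8-C1 forms as a new bond. C7-N8 drops to a single bond, and C1-N3 drops to a single bond. Two bonds form and none breaks, and no hydrogen changes its place. The bonds of the methyl groups and of the amino group are single on both sides of the reaction. At the saddle point, the reacting atoms form a ring of four atoms. New in the product is a four-membered ring in which carbon and nitrogen alternate. C1 now bears two methyl groups and two ring nitrogens, C7 bears a methyl group, an amino group and two ring nitrogens, and N3 and N8 each bear one hydrogen and two ring carbons. Gas phase, electronic energies, barriers from the separated molecules; the geometries come from B3LYP-D3(BJ)/def2-SVP. At M06-2X/def2-TZVP this step's barrier is 47.5 kcal/mol, at ωB97M-V/def2-TZVP 46.1 kcal/mol: a move by -1.4 kcal/mol. Over 31 steps of the class, computed alike, that change has a median of -1.2 kcal/mol; its middle eight tenths run from -1.6 kcal/mol to -0.9 kcal/mol: this step lies inside that span. In eight of ten or more of these steps the class's median, added to the barrier at M06-2X/def2-TZVP, gave the barrier at ωB97M-V/def2-TZVP to within 0.4 kcal/mol: on a next step of the class computed alike allow for that much. For this step too the sum came within the allowance: 46.3 kcal/mol, 0.2 kcal/mol from its barrier at ωB97M-V/def2-TZVP; taken as it is, the barrier at M06-2X/def2-TZVP misses that at ωB97M-V/def2-TZVP by 1.4 kcal/mol; this step is itself among the 31 steps counted.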